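`C[CH2:8][O:4][CH2:5][C:7]#[N:6]`

Let us start with the bonds, by their labels. N6-H8 forms. C8-H8 breaks, and O4-C5 breaks as well. Around these three, C8-O4 rises to a double bond, C5-C7 rises to a double bond, and the triple bond C7-N6 drops to a double bond. We write the whole thing on the board as `C[CH2:8][O:4][CH2:5][C:7]#[N:6]>>C[CH:8]=[O:4].[NH:6]=[C:7]=[CH2:5]`.

Now we read the reactant `C[CH2:8][O:4][CH2:5][C:7]#[N:6]` as drawn. O4 is an ether oxygen between two carbons. On one side stands C8, which carries a methyl group and H8. On the other side stands the methylene C5, which is joined to C7 of the cyano group, and C7 ends in N6. We follow the chain H8, C8, O4, C5, C7, N6, and then N6 takes H8, so the loop closes on itself. At the saddle point the reacting atoms form a ring of six atoms. The molecule comes apart into two pieces, `C[CH:8]=[O:4]` from the C8 and O4 side, and `[CH2:5]=[C:7]=[NH:6]` from the C5, C7, N6 side with H8 now on nitrogen.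

The saddle point and the minima on both sides of it were optimised at B3LYP-D3(BJ)/def2-SVP; each further level is a single point on those structures. What is open, then? How high is the barrier of this step? And how does its value differ when another level is put on the same structures?

We need a convention for the energies: what follows is electronic energy at B3LYP-D3(BJ)/def2-SVP in the gas phase wherever nothing else is named, with each barrier counted from the minimum at the reactant end of the path.

We take the shifts in the order of the names, beginning with the level that keeps the small basis set. For this saddle point, going from B3LYP-D3(BJ)/def2-SVP to B3LYP/def2-SVP//B3LYP-D3(BJ)/def2-SVP, in electronic energy in the gas phase, moves the barrier, counted from the minimum at the reactant end of the path, by 0.9 kcal/mol, which counts as about the same. Then we turn to the other level, where going from B3LYP-D3(BJ)/def2-SVP to ωB97M-V/def2-TZVP//B3LYP-D3(BJ)/def2-SVP, in electronic energy in the gas phase, raises the barrier, counted from the minimum at the reactant end of the path, by 8.6 kcal/mol.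

With the shifts on the board we write the barriers themselves beside them, in the same order of levels: keeping the structures of the saddle point and of the minima on both sides as B3LYP-D3(BJ)/def2-SVP gave them, the barrier in electronic energy above the minimum at the reactant end of the path in the gas phase is 55.1 kcal/mol at B3LYP-D3(BJ)/def2-SVP, 56.0 kcal/mol at B3LYP/def2-SVP and 63.7 kcal/mol at ωB97M-V/def2-TZVP.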